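Read the groups at the reacting atoms straight off the drawing: `CCC(=O)[N-:1][N+:2](C)=[CH2:6].CO[CH:3]=[CH2:4]>>CCC(=O)[N:1]1[N:2](C)[CH2:6][C@@H:3](OC)[CH2:4]1`. As drawn, from left to right, this step is a 1,3-dipolar cycloaddition of an azomethine imine to an alkene. In the azomethine imine, N1 carries the formal negative charge and a propanoyl group, attached through its carbonyl carbon. Its neighbour N2 carries the formal positive charge and a methyl group, and a double bond joins N2 to C6, a methylene end. The alkene is methyl vinyl ether: C3 bears the methoxy group and one hydrogen, and C4 is a methylene end. Two bonds form. C6-C3 joins the methylene carbon of the azomethine imine to the alkene carbon with the methoxy group, and N1-C4 joins the acylated nitrogen to the methylene end of the alkene. C6-N2 drops to a single bond, and C3-C4 drops to a single bond. The product has a neutral five-membered ring of N1, N2, C6, C3 and C4, and C3 is a stereocentre that bears the methoxy group between the ring carbons C6 and C4. Gas phase, electronic energies, barriers from the separated molecules; the geometries come from B3LYP-D3(BJ)/def2-SVP. From M06-2X/def2-TZVP to ωB97M-V/def2-TZVP this step's barrier goes from 16.8 kcal/mol to 15.8 kcal/mol: by -1.0 kcal/mol. In its class the 339 steps computed alike have a median move of -0.7 kcal/mol; between -1.2 kcal/mol and -0.1 kcal/mol fall eight of ten moves: this step lies inside that span. For a next step computed alike, put the ωB97M-V/def2-TZVP barrier at the M06-2X/def2-TZVP barrier plus the class's median, allowance 0.6 kcal/mol: in eight of ten cases or more a counted step stayed within the allowance. With no median added, this step's two barriers, 16.8 kcal/mol and 15.8 kcal/mol, are 1.0 kcal/mol apart; the median puts the sum at 16.1 kcal/mol, a distance of 0.3 kcal/mol: within the allowance. This step is one of the 339 steps counted.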